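`O=[C:1]=[CH:2]F.O=[N+]([O-])c1cccc([CH:5]=[O:6])c1>>O=[N+]([O-])c1cccc([C@@H:5]2[C@@H:2](F)[C:1](=O)[O:6]2)c1`

`O=[C:1]=[CH:2]Cl.O=[N+]([O-])c1cccc([CH:5]=[O:6])c1>>O=[N+]([O-])c1cccc([C@@H:5]2[C@@H:2](Cl)[C:1](=O)[O:6]2)c1`

Each of the two reactions drawn here, read from left to right, is a [2+2] cycloaddition of a ketene with a carbonyl compound to a beta-lactone.

The aldehyde stays the same in the fluoro member and the chloro member: it is meta-nitrobenzaldehyde, a benzene ring with a formyl group and a nitro group in a meta relation. Its carbonyl carbon is C5, which carries one hydrogen and the ring, and its carbonyl oxygen is O6. The ketene of each member is a cumulated chain, with an oxygen atom doubly bonded to C1 and C1 doubly bonded to C2; C2 carries one hydrogen and a halogen. In both members two bonds form in the same step: C2-C5 joins the terminal ketene carbon to the aldehyde carbon, and C1-O6 joins the central ketene carbon to the aldehyde oxygen. As drawn, no pair of bonded atoms comes apart. C2-C1 drops to a single bond, and C5-O6 drops to a single bond. The one group changed is the halogen on C2: fluorine in the fluoro member, chlorine in the chloro member. C2 gains a bond, C2-C5, so the halogen sits directly on a reacting atom. Each product is a beta-lactone, a four-membered ring. Its ring runs from C1 through C2, C5 and O6 back to C1. C1 is the ring carbonyl carbon, C2 keeps its halogen and hydrogen, and C5 carries the nitrophenyl group and one hydrogen.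

The two barriers have the same kind of zero: the separated molecules; a gap is called only where it is larger than 1.0 kcal/mol; the numbers compared are electronic energies at B3LYP-D3(BJ)/def2-SVP; one set of geometries, from the gas phase, serves both media.

The barriers in the gas phase are 6.3 kcal/mol for the fluoro member and 10.4 kcal/mol for the chloro member: the fluoro member has the lower barrier, by 4.1 kcal/mol.

In a conductor-like polarizable continuum model of toluene the barrier is 5.9 kcal/mol for the fluoro member and 9.5 kcal/mol for the chloro member; the gap is 3.6 kcal/mol, and the lower barrier is the fluoro member's.

The fluoro member's barrier moves by -0.4 kcal/mol from the gas phase to the conductor-like model of toluene, the chloro member's by -0.9 kcal/mol; with its sign, as the chloro member's barrier less the fluoro member's, the gap reads +4.1 kcal/mol and then +3.6 kcal/mol: a move of 0.5 kcal/mol.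

Over 458 counted pairs, made of 356 reactions of this class, barriers move by 0.5 kcal/mol in the median, gaps by 0.3 kcal/mol, each taken without its sign; in eight of ten pairs the gap moves by 0.7 kcal/mol at most; among the 335 pairs with a called gap in the gas phase the order is the same in the conductor-like model of toluene for 318, the other way round for none and too close to call for 17; the count takes in this pair too.

Should a further pair of this class come up, the gap in the conductor-like model of toluene is usually found within 0.7 kcal/mol of the gap in the gas phase; a barrier by itself moves by 0.5 kcal/mol in the median, more than a gap (0.3 kcal/mol) but less than twice as far; none of these numbers says how accurate the continuum model is.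

This pair's own move of the gap, 0.5 kcal/mol, lies within the 0.7 kcal/mol that covers eight cases of ten; the pair's order holds: the fluoro member has the lower barrier in the gas phase and in the conductor-like model of toluene.

How often such an estimate holds was counted on some computed cases of the class; for further cases it may hold less often.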